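What does this step do to its atoms, and how high is its barrier?

Look at the groups around the reacting atoms in the step `CC(C)(C)[CH2:8][C:5](=O)[CH:1]=[N+:7]=[N-:3]>>CC(C)(C)[CH2:8][CH:1]=[C:5]=O.[N:7]#[N:3]`. The step drawn here, read from left to right, is a Wolff rearrangement.

The reactant `CC(C)(C)[CH2:8][C:5](=O)[CH:1]=[N+:7]=[N-:3]` is an open chain with a carbonyl carbon, C5, which bears the oxygen and has two carbon neighbours. One neighbour is C8, a methylene carbon with two hydrogens, and C8 carries the tert-butyl group. The other neighbour is C1, which bears one hydrogen and the diazo group. That group is a chain of two nitrogens: N7 is joined to C1 by a double bond and carries the formal positive charge, while the terminal N3 carries the formal negative charge. N7-N3 is drawn as a double bond.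

The step has one reactant and two products. Two bonds break: C8-C5, which joins the methylene carbon to the carbonyl carbon, and C1-N7, which holds the diazo group on its carbon. One new bond forms, C8-C1, and no ring arises anywhere. The tert-butyl group stays on C8, and the bond that joins them stands unchanged on both sides. C1 keeps its one hydrogen and C8 keeps its two.

The organic product `CC(C)(C)[CH2:8][CH:1]=[C:5]=O` is a ketene: C5-C1 rises to a double bond, C5 bears the oxygen and C1 alone, and C1 bears its hydrogen and C8. N7 and N3 leave as `N#N`, uncharged and joined by a triple bond.

Barriers from the reactant at its lowest located minimum, in electronic energy, in the gas phase, on geometries optimised at B3LYP-D3(BJ)/def2-SVP. This step's barrier reads 43.7 kcal/mol at B3LYP-D3(BJ)/def2-SVP and 33.4 kcal/mol at ωB97M-V/def2-TZVP, a move by -10.3 kcal/mol. Among the 97 steps of its class computed alike the median move is -10.2 kcal/mol; between -11.1 kcal/mol and -8.2 kcal/mol lie eight of ten: this step lies inside that span. A next step of this class computed alike: its barrier at B3LYP-D3(BJ)/def2-SVP plus the class's median, give or take 2.0 kcal/mol, is what to expect at ωB97M-V/def2-TZVP: it held in eight of ten or more of these steps. Held against this step: the sum, 33.5 kcal/mol, lies 0.1 kcal/mol from the barrier at ωB97M-V/def2-TZVP, 33.4 kcal/mol: inside the allowance.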